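`C[C:6](=[O:9])[C:8](c1cccnc1)=[C:3]=[O:4].CO[C:5]#[CH:1]`

How much of this ring closure answers to the one group on C8? The 3-pyridyl member runs as `C[C:6](=[O:9])[C:8](c1cccnc1)=[C:3]=[O:4].CO[C:5]#[CH:1]>>CO[c:5]1[c:3](=[O:4])[c:8](-c2cccnc2)[c:6](C)[o:9][cH:1]1`: the molecule `C[C:6](=[O:9])[C:8](=[C:3]=[O:4])c1cccnc1` meets `[CH:1]#[C:5]OC`, O9 bonds to C1 and C3 bonds to C5. The product `CO[c:5]1[cH:1][o:9][c:6](C)[c:8](-c2cccnc2)[c:3]1=[O:4]` holds a six-membered ring with one oxygen in it. The propyl member starts from `CCC[C:8](=[C:3]=[O:4])[C:6](C)=[O:9]` and meets the same second molecule, and the two members differ in the group on C8 and in nothing else.

Where does that group stand relative to the reacting atoms? Neither of the two new bonds ends on C8. It is bonded to C3, which takes up the new bond C3-C5, and to C6, which carries O9. The drawing also asks for changes along this chain: C6-C8 rises to a double bond, O9-C6 drops to a single bond, and C8-C3 drops to a single bond, while in the second molecule C1-C5 drops from a triple to a double bond. The group therefore sits next to one end of a forming bond, and O9-C1 lies further off.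

Three questions open up. What does the exchange do to the barrier? Does the new bond at C3 respond to it, or the one at O9? And where does each member end up?

For the energies that follow, unless something else is named, barriers are counted from the separated molecules and given in electronic energy, in the gas phase, at ωB97M-V/def2-TZVP//B3LYP-D3(BJ)/def2-SVP. Between the two members, going from the 3-pyridyl member to the propyl member raises the barrier in electronic energy above the separated molecules at ωB97M-V/def2-TZVP//B3LYP-D3(BJ)/def2-SVP in the gas phase by 1.7 kcal/mol, from 25.5 kcal/mol to 27.2 kcal/mol.

Turning to the transition states, the bond orders are of Wiberg's kind, in the IAO basis and the charges are IAO charges, at B3LYP-D3(BJ)/def2-SVP. The inquiry starts at the atom beside C8, and the calculation finds that at the transition state of the 3-pyridyl member, C3-C5 is further along than O9-C1. As for the place of the saddle point on the path, the transition state is early in both members. Setting the new bonds and their end atoms side by side, the two members are about the same in the share of its change in bond order that O9-C1 has made, the share of its change in bond order that C3-C5 has made, the charge on O9, the charge on C3, the charge on C1 and the charge on C5, all at the transition state.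

The path ends in the six-membered ring of each product, and there the reaction energy in electronic energy between the separate, relaxed molecules of the two sides at ωB97M-V/def2-TZVP//B3LYP-D3(BJ)/def2-SVP in the gas phase for the propyl member, -61.4 kcal/mol, is higher than that for the 3-pyridyl member, -62.6 kcal/mol. One last pair of barriers can be held beside the pair given above: the barrier in electronic energy above the separated molecules at B3LYP-D3(BJ)/def2-SVP in the gas phase for the 3-pyridyl member, 19.1 kcal/mol, and that for the propyl member, 19.7 kcal/mol, are about the same.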